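`C[S@:9]([CH2:5][C:6](C=O)=[CH2:3])=[O:8]>>C[S:9][O:8][CH2:3][C:6](C=O)=[CH2:5]`

`COC(=O)c1ccc([C:6](=[CH2:3])[CH2:5][S@@:9](C)=[O:8])cc1>>COC(=O)c1ccc([C:6]([CH2:3][O:8][S:9]C)=[CH2:5])cc1`

The pair shown is made of two reactions of a single class: each time, from left to right as drawn, a [2,3]-sigmatropic rearrangement of an allylic sulfoxide or selenoxide (the Mislow-Evans type).

Same in both reactions: on the left-hand side, sulfur S9 carries a methyl group and O8 and is joined to the methylene carbon C5. C5 is bonded to C6, and C6 is double-bonded to the methylene carbon C3. S9 is drawn as a stereocentre there, and the right-hand side has no stereo mark on sulfur. The right-hand side of each reaction is an open chain: C3 carries O8, O8 carries S9, and S9 carries the methyl group. C5 is now a terminal methylene, double-bonded to C6.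

Bond by bond, for both reactions at once: C3-O8 is the new bond. C5-S9 is lost. C3-C6 drops to a single bond, C6-C5 rises to a double bond, and S9-O8 drops to a single bond.

The one group that is changed stands on C6, on both sides of each reaction. C6 is next to C3 and C5, the carbons of the new bond and the lost one. In the formyl member the group is a formyl group, its carbon bonded directly to C6. In the 4-(methoxycarbonyl)phenyl member it is a benzene ring bonded to C6 through one ring carbon, and the ester group stands on the opposite ring carbon, out beyond the ring from C6.

One definition serves both members: right-hand side less left-hand side, taken between the reactant and the product, each at its lowest located minimum; the four numbers rest on the structures optimised at B3LYP-D3(BJ)/def2-SVP; what is compared throughout is the electronic reaction energy in the gas phase; lower means more negative or less positive, and a lower member is named only where the two differ by more than 1.0 kcal/mol.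

The reaction energies at M06-2X/def2-TZVP are 1.6 kcal/mol (the formyl member) and -0.4 kcal/mol (the 4-(methoxycarbonyl)phenyl member): a difference of 2.0 kcal/mol, and the 4-(methoxycarbonyl)phenyl member lies lower.

The formyl member has a reaction energy of 3.5 kcal/mol at ωB97M-V/def2-TZVP, the 4-(methoxycarbonyl)phenyl member one of 1.5 kcal/mol: a difference of 2.0 kcal/mol, and the 4-(methoxycarbonyl)phenyl member lies lower.

Subtracting the formyl member's reaction energy from the 4-(methoxycarbonyl)phenyl member's gives the energy of a formal exchange: the 4-(methoxycarbonyl)phenyl member's reaction forwards, the formyl member's backwards.

Between M06-2X/def2-TZVP and ωB97M-V/def2-TZVP the shifts in reaction energy are +1.9 kcal/mol for the formyl member, +1.9 kcal/mol for the 4-(methoxycarbonyl)phenyl member; the difference is -2.0 kcal/mol both times: unchanged to the tenth.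

For this class the count runs over 155 pairs, which draw on 130 reactions: a pair's difference changes by a median of 0.3 kcal/mol, against 1.7 kcal/mol for a reaction energy alone, both as sizes; in eight pairs out of ten the change is 0.5 kcal/mol or less; 96 pairs can be ranked at M06-2X/def2-TZVP, and at ωB97M-V/def2-TZVP the ranking is unchanged in 83, reversed in none and lost, as too close, in 13; this pair is one of the pairs counted for the class.

If a further pair from the class is to be judged, take the difference at ωB97M-V/def2-TZVP to be its value at M06-2X/def2-TZVP: within 0.5 kcal/mol of that value eight times out of ten; the lower member stays the lower in 83 of 96 pairs that can be ranked; a difference changes by 0.3 kcal/mol in the median, a reaction energy on its own shifts by 1.7 kcal/mol: at least twice as much; the counts compare one setting with the other and give no verdict on either level.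

The rule holds exactly here: the difference is the same to the tenth at both settings; at M06-2X/def2-TZVP as at ωB97M-V/def2-TZVP, the lower reaction energy belongs to the 4-(methoxycarbonyl)phenyl member.

How often such an estimate holds was counted on some computed cases of the class; for further cases it may hold less often.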